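Start with what the drawing itself can vouch for, and ask of every later sentence what it rests on. The step as drawn is `C[c:2]1[n:10][cH:11][cH:9][n:5][n:4]1.C/[CH:1]=[CH:7]/C=O>>C[C@@:2]12[N:10]=[CH:11][C@@H:9]([N:5]=[N:4]1)[C@H:1](C)[C@H:7]2C=O`. One partner is a six-membered ring with three nitrogens and three carbons. In that ring C2 carries a methyl group and stands between N4 and N10. C9 carries a hydrogen and stands between N5 and C11, C11 carries a hydrogen and is bonded to N10, and N4 is bonded directly to N5. The other partner is an open chain with one carbon-carbon double bond, C7-C1. A methyl group sits on C1 and an aldehyde group sits on C7. The step drawn here, read from left to right, is a Diels-Alder reaction of an azine with an alkene. Two bonds form, C2-C7 and C9-C1, so the ring carbons C2 and C9 end up joined through C7 and C1. In the adduct as drawn, C7-C1 is a single bond, N4-N5 and N10-C11 are double bonds, and C2 carries four groups: the methyl group, N4, N10 and C7.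

That much is drawn. What could one say beyond it before any calculation?

How high should the barrier be? The forecaster reasoned that the aldehyde group left both partners electron-poor. It expected a mediocre orbital match, and it expected a barrier above that of a better matched pair. What of the sequence of the two new bonds? The forecaster pictured C2 as the nucleophilic end of the ring and mistook C7 for the electrophilic end of the alkene, which is in fact C1, the carbon β to the aldehyde group. It concluded that C2-C7 would change before C9-C1. Where on the path should the transition state lie? The forecaster judged that it would be central, with both bonds partly formed. And how many stages should the path have? The forecaster expected one stage, with a single transition state and no intermediate.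

Each of these claims needs a number before it is worth anything, and a number needs its terms. Unless something else is named, an energy here is an electronic energy at B3LYP-D3(BJ)/def2-SVP in the gas phase, and a barrier is counted from the complex of the two partners. The charges are IAO charges and the bond orders are of Wiberg's kind, in the IAO basis.

The things to watch on the path are few: the distances C2-C7 and C9-C1, their bond orders, and the energy at each place. A distance alone is a poor witness, so each place is read with its bond order beside it. Begin partway along and read all of them at one place. 50% into the stretch of the path in which the bonds change, the electronic energy at B3LYP-D3(BJ)/def2-SVP in the gas phase stands at 24.7 kcal/mol above the complex of the two partners; C2-C7 is 2.24 Å long (bond order 0.30), C9-C1 is 2.06 Å long (0.41).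

Is that the maximum of the energy? Its position needs a separate answer. The transition state comes at 54% of the stretch of the path in which the bonds change. The blind forecast that the transition state would be central holds: judged by how far the bond changes have come, the transition state is central.

How high is that saddle point? The calculation finds a barrier of 25.0 kcal/mol in electronic energy above the complex of the two partners at B3LYP-D3(BJ)/def2-SVP in the gas phase. A second level gives a barrier of 25.8 kcal/mol in electronic energy above the complex of the two partners at ωB97M-V/def2-TZVP//B3LYP-D3(BJ)/def2-SVP in the gas phase. Turning to the height, the blind forecast of 32.0 kcal/mol for the barrier in electronic energy above the complex of the two partners at B3LYP-D3(BJ)/def2-SVP in the gas phase lies 7.0 kcal/mol over the calculated value.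

How many stages does the path have? The blind forecast that the path would run in one stage holds: the path has a single stage.

The remaining question is the sequence of the two new bonds. The forecast that C2-C7 would change before C9-C1 along the path has the numbers leaning against it: they put C9-C1 ahead, though not by enough on every measure for a firm call.

One more look is due beyond the saddle point, at the same two distances and bond orders, at the last place in the stretch worth reading. 99% into the stretch of the path in which the bonds change, the electronic energy at B3LYP-D3(BJ)/def2-SVP in the gas phase stands at 4.6 kcal/mol above the complex of the two partners; C2-C7 is 1.72 Å long (bond order 0.83), C9-C1 is 1.59 Å long (0.91). At 99% of that stretch the path is not yet at its end: the energy there lies 4.9 kcal/mol above the minimum at the product end of the path. The calculation gives a -0.3 kcal/mol reaction energy in electronic energy between the minima at the two ends of the path at B3LYP-D3(BJ)/def2-SVP in the gas phase. For steps of this kind the more reliable ωB97M-V/def2-TZVP puts the reaction energy about 6 kcal/mol lower than B3LYP-D3(BJ)/def2-SVP does, which would make it about -6 kcal/mol for this step.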